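On seeing the structures, the forecaster thought of a loss of carbon dioxide from a carboxylic acid in which the acid proton is handed to a distant carbonyl oxygen. The reactant is `O=[C:7]([OH:8])[C:6](O)(O)C[CH:9]=[O:5]`, and the products are `O[C:6]1(O)C[CH:9]1[OH:5]` and `O=[C:7]=[O:8]`. Read off the drawings, C6-C7 breaks and O8-H8 breaks, while C6-C9 forms and O5-H8 forms. C6 carries two hydroxyl groups, and a single methylene group stands between C6 and C9, so the carbon ring of the product has three members.

The forecaster reasoned that the cyclic array of reacting atoms should suit the proton transfer reasonably well. It reasoned that the charge developing on C6 would find no enol to flow into. The forecaster argued that the two hydroxyl groups would stabilise carbanion character on C6 poorly, and that the electron pair would be forced into closing a small ring. From this the forecaster expected a barrier above that of ordinary six-centre decarboxylations.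

For the geometry, the forecaster assumed that protonation of the aldehyde oxygen would be what makes C9 electrophilic enough to accept the attack. It therefore expected the proton to be largely delivered to O5 at the saddle point, with O5-H8 close to a finished hydroxyl bond. The forecaster pictured C6-C7 as substantially stretched, and it pictured the departing unit as bending towards linearity. The forecaster judged that a proton essentially transferred and a cleavage so advanced should make the transition state late.

Bond orders (Wiberg, IAO basis) and IAO charges are ours, at B3LYP-D3(BJ)/def2-SVP on the geometries of the RGD1 data set. The saddle point and the energies are that set's own: electronic energies at B3LYP-D3/TZVP in the gas phase, each side as the set optimised it, each molecule on its own. The set assigned the saddle point to this reaction with a trained classifier, and it reports no path followed from it at a DFT level.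

At the saddle point the reacting atoms form a ring of six atoms. The proton is the natural place to begin. The optimised structure has an O5-H8 distance of 1.09 Å at the transition state, alongside an O8-H8 distance of 1.36 Å. On the new bond to the proton: the forecast of 1.05 Å for O5-H8 came out 0.04 Å too short, which counts as a hit. The bond orders of the two bonds to H8 can be set beside these lengths: the analysis assigns a bond order of 0.55 for O5-H8 and a bond order of 0.30 for O8-H8.

The carbon skeleton comes next. The bond to the departing carboxyl carbon appears with a C6-C7 distance of 2.10 Å. The forecast of 2.20 Å for C6-C7 came out 0.10 Å too long, which counts as a hit. The ring-closing contact shows a C6-C9 distance of 2.07 Å, and its bond order is placed against that of the proton's new bond: the bond order of C6-C9 at the transition state, 0.26, is smaller than that of O5-H8, 0.55. The two bonds that only change their order stand at a bond order of 1.52 for C7-O8 at the transition state and a bond order of 1.36 for C9-O5.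

How far has each bond come at the saddle point? For the proton transfer, O5-H8 has made 61% of its change in bond order, and O8-H8 has made 60% of its change in bond order. For the carbon framework, C6-C7 has made 51% of its change in bond order, and C6-C9 has made 28% of its change in bond order. At the transition state, O5-H8 is further along than C6-C9. On average the four forming and breaking bonds stand at 50% of their change in bond order at the transition state. As to the position of the saddle point, the blind forecast that the transition state would be late does not hold: the saddle point is central.

The energies remain. The two sides differ by a reaction energy of 17.5 kcal/mol. The back reaction faces a 34.0 kcal/mol reverse barrier above the separate products. In the forward direction the calculation finds a barrier above the reactant that comes to 51.5 kcal/mol. The blind forecast of 60.0 kcal/mol for the barrier came out 8.5 kcal/mol too high.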